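Where do the frontier orbitals lie in the two molecules of `[CH:6]#[N+:9][O-:4].C[C:3](C)=[N:2]C(F)(F)F>>C[C:3]1(C)[O:4][N:9]=[CH:6][N:2]1C(F)(F)F`? Of the two sides of this drawing, partner A is `[CH:6]#[N+:9][O-:4]`, which bears O4, C6 and N9, and partner B is `C[C:3](C)=[N:2]C(F)(F)F`, which bears N2 and C3. The step drawn here, read from left to right, is a 1,3-dipolar cycloaddition of a nitrile oxide to an imine. For the molecule with the oxygen end, the calculation places the HOMO of partner A at -7.5 eV at B3LYP-D3(BJ)/def2-SVP and the LUMO of partner A at 0.3 eV at B3LYP-D3(BJ)/def2-SVP. Its partner in the drawing has the HOMO of partner B at -7.7 eV at B3LYP-D3(BJ)/def2-SVP and the LUMO of partner B at -1.2 eV at B3LYP-D3(BJ)/def2-SVP. Which pairing of a filled orbital with an empty one is the closer? The gap from the HOMO of partner A to the LUMO of partner B at B3LYP-D3(BJ)/def2-SVP, 6.3 eV, is smaller than the gap from the HOMO of partner B to the LUMO of partner A at B3LYP-D3(BJ)/def2-SVP, 8.1 eV.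

Orbital energies alone leave the bonds untouched, and the drawing has to be read next. In partner A, C6 carries one hydrogen and a triple bond to N9, and N9 carries O4, with a positive formal charge on N9 and a negative one on O4. In partner B, C3 carries two methyl groups and a double bond to N2, and N2 carries the trifluoromethyl group. Two bonds form: C6-N2 and O4-C3. The triple bond C6-N9 ends as a double bond, and N2-C3 drops to a single bond. The product ring holds five atoms: C3, O4, N9, C6 and N2.

How long are the two new bonds at the saddle point? The optimised structure has C6-N2 at 2.05 Å and O4-C3 at 2.32 Å at the transition state. Their final lengths give the yardstick: the product has a C6-N2 distance of 1.39 Å at the product end of the path and an O4-C3 distance of 1.45 Å.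

Distances are one measure, and bond orders are another. For these, bond orders are Wiberg bond orders in the IAO basis and charges are IAO charges, at B3LYP-D3(BJ)/def2-SVP. How far has each new bond come? The saddle point carries a C6-N2 bond order of 0.33 at the transition state and an O4-C3 bond order of 0.20. C6-N2 has made 30% of its change in bond order, and O4-C3 has made 22% of its change in bond order. What of the bonds that give up order? The same structure has a C6-N9 bond order of 2.16, an N2-C3 bond order of 1.56 and an N9-O4 bond order of 1.37. Where does this point lie between reactant and product, and how many stages does the path have? This is an early transition state, and the path runs in one stage.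

Only now do energies have a place, and their convention must be plain: barriers are counted from the separated molecules; unless something else is named they are given in electronic energy, in the gas phase, at M06-2X/def2-TZVP//B3LYP-D3(BJ)/def2-SVP. What does it cost to bend each partner into shape? The electronic distortion energy of partner A at B3LYP-D3(BJ)/def2-SVP in the gas phase, 21.5 kcal/mol, is larger than that of partner B, 3.3 kcal/mol. What comes back from the contact between them? The calculation has an electronic interaction energy of -16.1 kcal/mol between the two distorted partners at the transition state at B3LYP-D3(BJ)/def2-SVP in the gas phase. How high is the climb from the separated molecules? The answer is a barrier of 15.2 kcal/mol in electronic energy above the separated molecules at M06-2X/def2-TZVP//B3LYP-D3(BJ)/def2-SVP in the gas phase. And where does the step end? Its computed end point is a reaction energy of -41.8 kcal/mol in electronic energy between the separate, relaxed molecules of the two sides at M06-2X/def2-TZVP//B3LYP-D3(BJ)/def2-SVP in the gas phase.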